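Two bonds have to break in `CC(C)C[N:8]1[C:1](=O)[CH2:6][C:3]1(C)C>>CC(C)C[N:8]=[C:1]=O.C[C:3](C)=[CH2:6]`: C6-C1 and C3-N8. The reactant `CC(C)C[N:8]1[C:1](=O)[CH2:6][C:3]1(C)C` contains a four-membered ring. Both of these bonds lie in it, and the ring runs N8, C1, C6, C3 and back to N8. C1 is the carbonyl carbon and keeps its oxygen; C6 is a methylene group between C1 and C3; C3 is a quaternary carbon that carries two methyl groups; N8 carries the isobutyl group. Cutting C6-C1 and C3-N8 divides the ring into two pairs of atoms: C1 stays bonded to N8, and C3 stays bonded to C6. The fragment with N8 and C1 is `CC(C)C[N:8]=[C:1]=O`, where N8-C1 rises to a double bond and C1 keeps its bond to the oxygen. The fragment with C3 and C6 is `[CH2:6]=[C:3](C)C`, where C6-C3 rises to a double bond. No hydrogen moves. The step drawn here, read from left to right, is a [2+2] cycloreversion of a beta-lactam to an alkene and an isocyanate. The four ring atoms carry different substituents, so the two breaking bonds are different bonds: C6-C1 joins the methylene carbon to the carbonyl carbon, and C3-N8 joins the quaternary carbon to the ring nitrogen. Following these two bonds along the path takes energies and bond orders. The level is B3LYP-D3(BJ)/def2-SVP in the gas phase, the energies are given in electronic energy and a barrier is counted from the minimum at the reactant end of the path, unless something else is named. Charges are IAO charges and bond orders are Wiberg bond orders in the IAO basis. For C6-C1 and C3-N8, the calculation finds that 1% of the way along the stretch of the path in which the bonds change, the electronic energy at B3LYP-D3(BJ)/def2-SVP in the gas phase lies 18.8 kcal/mol above the minimum at the reactant end of the path; C6-C1 measures 1.52 Å (bond order 0.93), C3-N8 measures 1.71 Å (0.84). Do C3-N8 and C6-C1 change together or one after the other? Along the path C3-N8 changes before C6-C1. Along the path the bonds change in one stage. Each bond has its own mark on the way: C3-N8 is half changed at 42% of the stretch of the path in which the bonds change, while C6-C1 is half changed at 67% of that stretch. Where does the transition state lie on the way? 64% of that stretch lies before the transition state. Where does it lie in terms of the bond orders of C6-C1 and C3-N8? At the transition state the two breaking bonds stand, on average, at 66% of their change in bond order; under 40% counts as early and over 60% as late, so it is late; the per cent of the stretch measures something else, the place on the way. Which of these two bonds has come further at that point? At the transition state, C3-N8 is further along than C6-C1. For the same two bonds, C6-C1 and C3-N8, the computed path shows that 64% of the way along the stretch of the path in which the bonds change, the electronic energy at B3LYP-D3(BJ)/def2-SVP in the gas phase lies 50.7 kcal/mol above the minimum at the reactant end of the path; C6-C1 measures 1.84 Å (bond order 0.51), C3-N8 measures 2.36 Å (0.12). The point at 64% of that stretch is not the path's end: its energy stands 36.8 kcal/mol above the minimum at the product end of the path. The step has a reaction energy of 13.9 kcal/mol between the minima at the two ends of the path, in electronic energy at B3LYP-D3(BJ)/def2-SVP in the gas phase. How high is the barrier of the step? The calculation gives a 50.7 kcal/mol barrier above the minimum at the reactant end of the path, in electronic energy at B3LYP-D3(BJ)/def2-SVP in the gas phase. Beside it stands a 53.4 kcal/mol barrier above the minimum at the reactant end of the path, in electronic energy at ωB97M-V/def2-TZVP//B3LYP-D3(BJ)/def2-SVP in the gas phase.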